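`[Pd+:6]([c:1]1nnc(SCC(NS(=O)(C(C)C)=O)=O)n1-c1c2c(c(C3CC3)cc1)cccc2)(<-[OH:5][B-:2](O)([c:4]1sccc1)O)<-[P:3](C)(C)C`

Beside the metal Pd6 sit the triazole carbon C1, the oxygen O5 of a boronate, and a phosphine, with the thiophene carbon C4 in reach of the remaining site: `[Pd+:6]([c:1]1nnc(SCC(NS(=O)(C(C)C)=O)=O)n1-c1c2c(c(C3CC3)cc1)cccc2)(<-[OH:5][B-:2](O)([c:4]1sccc1)O)<-[P:3](C)(C)C>>[Pd:6]([c:1]1nnc(SCC(NS(=O)(=O)C(C)C)=O)n1-c1c2c(c(cc1)C1CC1)cccc2)(<-[OH:5][B:2](O)O)(<-[P:3](C)(C)C)[c:4]1sccc1`. The step is the transmetalation of an aryl boronate to palladium. Pd6 carries trimethylphosphine through P3. Both geometries and energies were produced by OrbMol v2, which is a neural network potential. The triazole ring at C1 carries a naphthalene ring on its ring nitrogen, and that naphthalene ring bears a cyclopropyl group. The other ring carbon of the triazole holds a sulfur chain that ends in an acyl sulfonamide with an isopropyl group on sulfur. B2 holds O5, two further hydroxyl groups and the thiophene ring, attached at the ring carbon beside sulfur. At the start C4 is bound to B2 and already reaches the fourth site on Pd6. The thiophene ring is the group that moves, and the triazole arm and the phosphine stay on the metal: Pd6-C4 forms and C4-B2 breaks. The potential approximates ωB97M-V in def2-TZVPD. In the drawing of the end form, O5 still links B2 to Pd6, and boron now carries three hydroxyl oxygens in all.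

How far has the thiophene ring travelled at the transition state? Does O5 keep its hold on Pd6 meanwhile? Which partners face each other around the metal?

The atoms that change partners come first. In the form it leaves Pd6-C4 is 2.42 Å, at the saddle point 2.13 Å, in the form it reaches 2.04 Å. In the form it leaves C4-B2 is 1.64 Å, at the transition state 2.05 Å. The link from boron to the oxygen follows. B2-O5 moves from 1.56 Å through 1.48 Å in the transition structure to 1.40 Å. The contacts on the metal complete the picture. Pd6-O5 is 2.10 Å in the form it leaves and 2.12 Å in the transition state. At the transition state Pd6-C1 stands at 1.97 Å; it is 1.98 Å in the form it leaves and 1.96 Å in the form it reaches. Pd6-P3 goes from 2.24 Å in the form it leaves to 2.29 Å at the saddle and to 2.34 Å in the form it reaches. At the transition state the four atoms on Pd6 pair off, C4 across from P3 and O5 across from C1.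

The energies come last, and they are counted from one reference. The zero is the starting form, with gas-phase electronic energy. The forward passage carries a barrier of 9.6 kcal/mol. A single initial conformer underlies the barrier. The second minimum sits 10.2 kcal/mol below the first, which leaves a return barrier of 19.8 kcal/mol. The earlier and later steps of the cycle were not calculated.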